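The forecaster's first thought on seeing `CC[C:6](=[C:3]=[O:10])[C:1](C)=[O:5].C[C:4]#[C:9]C>>CC[c:6]1[c:3](=[O:10])[c:9](C)[c:4](C)[o:5][c:1]1C` was that the six-membered ring of the product would be conjugated throughout, and that the step should be strongly exothermic. It reasoned that the saddle point should therefore sit early, with both forming bonds still long.

As drawn, from left to right, this step is a [4+2] cycloaddition of an alpha-oxoketene with an alkyne to a 4H-pyran-4-one. Partner A is `CC[C:6](=[C:3]=[O:10])[C:1](C)=[O:5]`, which bears C1, C3, O5, C6 and O10, and partner B is `C[C:4]#[C:9]C`, which bears C4 and C9.

What can you read off the drawing for yourself? In partner A, O5 sits on C1, C1 is bonded to C6, and C6 is bonded to the ketene carbon C3, which carries O10. C6 also bears the ethyl group, and C1 bears a methyl group. In partner B, C4 and C9 are joined by the triple bond, and each bears a methyl group. Two bonds form, O5-C4 and C3-C9, and they close the ring. In the product, O5 stands in the ring between C1 and C4, and O10 stays on C3 as a ketone oxygen.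

Which of the two new bonds should be further along? The forecaster reasoned that C3 would be the most electrophilic site in either partner. It argued that the alkyne carbons should be modestly nucleophilic because of their methyl groups. It expected C3-C9 to be partly formed at the saddle point, and it expected O5-C4 to stay clearly longer, with the oxygen lone pair only beginning to reach toward C4.

And how high should the climb be? The forecaster reasoned that the in-plane orbital at C3 would let partner B approach at a low cost in distortion. It thought that this should hold the barrier down even without an activating group on the alkyne. It judged that the methyl groups on partner B should add some resistance, and that their donation should roughly make up for it.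

Now to the calculation. Start at the finished ring, which has O5-C4 at 1.36 Å at the product end of the path and C3-C9 at 1.47 Å. Walk back along the path and you reach a saddle point with a single imaginary frequency of 323i cm-1. For the carbon-carbon bond, the optimised structure shows C3-C9 at 1.88 Å at the transition state. The forecast of 2.10 Å for C3-C9 was 0.22 Å too long. And the carbon-oxygen bond? Here you find O5-C4 at 2.39 Å. The forecast of 2.50 Å for O5-C4 was 0.11 Å too long, which counts as a hit.

Now turn from lengths to the electrons. Bond orders are Wiberg bond orders in the IAO basis and charges are IAO charges, at B3LYP-D3(BJ)/def2-SVP. At the saddle point you read a C3-C9 bond order of 0.46 at the transition state and an O5-C4 bond order of 0.10. The same structure has a C4-C9 bond order of 2.31 and a C6-C3 bond order of 1.40. How far along is that? C3-C9 stands at 43% of its change in bond order, and O5-C4 stands at 10% of its change in bond order. The two forming bonds have made 26% of their change in bond order on average. The blind forecast that the transition state would be early holds: the transition state is early.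

What about charge? Partner B has given up 0.30 e of charge at the transition state, and partner A has taken up 0.30 e of charge at the transition state.

That leaves the energies. The level is ωB97M-V/def2-TZVP//B3LYP-D3(BJ)/def2-SVP in the gas phase and the energies are given in electronic energy with zero-point energy, unless something else is named; a barrier is counted from the complex of the two partners. What does the saddle point cost each partner? The electronic distortion energy of partner B at B3LYP-D3(BJ)/def2-SVP in the gas phase, 11.3 kcal/mol, is smaller than that of partner A, 27.2 kcal/mol. Against that stands an electronic interaction energy of -21.5 kcal/mol between the two distorted partners at the transition state at B3LYP-D3(BJ)/def2-SVP in the gas phase. Now the height itself. With the saddle point and the minima on both sides kept as optimised at B3LYP-D3(BJ)/def2-SVP, the barrier in electronic energy with zero-point energy above the complex of the two partners in the gas phase comes to 21.3 kcal/mol at B3LYP-D3(BJ)/def2-SVP, 23.3 kcal/mol at B3LYP-D3(BJ)/def2-TZVP, 27.1 kcal/mol at M06-2X/6-311+G(d,p), 27.3 kcal/mol at ωB97X-D/6-311+G(d,p) and 26.9 kcal/mol at ωB97M-V/def2-TZVP. The blind forecast of 24.0 kcal/mol for the barrier in electronic energy with zero-point energy above the complex of the two partners at ωB97M-V/def2-TZVP//B3LYP-D3(BJ)/def2-SVP in the gas phase was 2.9 kcal/mol too low.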